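How high is the barrier for `Fc1ccc(C[S@H+:6][SiH2-:7])cc1>>Fc1ccc(C[S:6][SiH3:7])cc1`, and how far does that number differ from level to level?

Start with the bonds, as drawn: Si7-H6 forms and S6-H6 breaks. Now look at the left side. S6 carries H6, Si7 and the methylene carbon, and it bears a formal plus charge. Si7 bears a formal minus charge and carries two other hydrogens. On the right side both formal charges are gone, S6 has no hydrogen, and Si7 carries three hydrogens. S6 and Si7 are joined on both sides of the arrow, and H6 is the one atom that changes partner. The fluorinated ring and its methylene group stay as they are in the drawing.

As drawn, from left to right, this step is a shift of a hydrogen from sulfur to silicon in the Lewis adduct of a silylene with a single thiol molecule, the second half of the insertion into the S-H bond, computed in the gas phase.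

The saddle point and the minima on both sides were optimised at B3LYP-D3(BJ)/def2-SVP, and every other level is a single point on those geometries. That leaves three open questions. How high is the saddle point above the reactant? What energy separates the reactant from the product? How far do these values differ between levels?

Let me fix the convention for the numbers: energies are given in electronic energy at B3LYP-D3(BJ)/def2-SVP in the gas phase and a barrier is counted from the reactant at its lowest located minimum, unless something else is named.

For the passage of H6 from S6 to Si7, the calculation gives a 15.9 kcal/mol barrier in electronic energy above the reactant at its lowest located minimum at B3LYP-D3(BJ)/def2-SVP in the gas phase. The step as a whole comes with a reaction energy that comes to -43.7 kcal/mol in electronic energy between the reactant and the product, each at its lowest located minimum at B3LYP-D3(BJ)/def2-SVP in the gas phase.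

Let us take the other two levels one at a time, beginning with M06-2X/def2-TZVP. For the saddle point, this single point yields an 18.2 kcal/mol barrier in electronic energy above the reactant at its lowest located minimum at M06-2X/def2-TZVP//B3LYP-D3(BJ)/def2-SVP in the gas phase. For the two ends of the step, we get a reaction energy that comes to -46.2 kcal/mol in electronic energy between the reactant and the product, each at its lowest located minimum at M06-2X/def2-TZVP//B3LYP-D3(BJ)/def2-SVP in the gas phase. Set that beside the starting values: in electronic energy in the gas phase, the change from B3LYP-D3(BJ)/def2-SVP to M06-2X/def2-TZVP//B3LYP-D3(BJ)/def2-SVP raises the barrier, counted from the reactant at its lowest located minimum, by 2.3 kcal/mol.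

The remaining level is PBE0-D3(BJ)/def2-SVP. Its single point puts the saddle point at a 15.4 kcal/mol barrier in electronic energy above the reactant at its lowest located minimum at PBE0-D3(BJ)/def2-SVP//B3LYP-D3(BJ)/def2-SVP in the gas phase. The two ends are linked by a reaction energy that comes to -44.7 kcal/mol in electronic energy between the reactant and the product, each at its lowest located minimum at PBE0-D3(BJ)/def2-SVP//B3LYP-D3(BJ)/def2-SVP in the gas phase. One last comparison answers your second question for this level: in electronic energy in the gas phase, the change from B3LYP-D3(BJ)/def2-SVP to PBE0-D3(BJ)/def2-SVP//B3LYP-D3(BJ)/def2-SVP moves the barrier, counted from the reactant at its lowest located minimum, by 0.5 kcal/mol: the two values count as about the same.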